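Notes to self, for later. Start from the drawing, `C/[CH:6]=[CH:1]/C(=[OH+])/[CH:5]=[CH:7]/F>>C[C@H:6]1[CH+:1]C(O)=[CH:5][C@@H:7]1F`: C6 carries a methyl group, C7 carries the fluorine, and the protonated carbonyl carbon sits in the middle, bonded to C1 and C5. Each of C6 and C7 is the outer end of a carbon-carbon double bond, C6 to C1 on one arm and C7 to C5 on the other.

The step drawn here, read from left to right, is a Nazarov cyclisation.

One bond forms, C6-C7, joining the methyl-bearing carbon to the fluorine-bearing carbon, so a ring closes. The ring in the product has five members. As drawn, C6-C1 drops to a single bond and C5-C7 drops to a single bond, as does the carbon-oxygen double bond. The formal positive charge leaves the oxygen and stands on C1 in the product, and the hydroxyl-bearing carbon ends up double-bonded to C5.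

Open questions. How long is the forming bond at the saddle point? How far has it come, and what has happened to the two double bonds by then? What do the two ends of the new bond do in charge? How high is the climb, and where does the step end?

The optimised saddle point has C6-C7 at 1.95 Å at the transition state, against C6-C7 at 1.57 Å at the product end of the path.

Charges are IAO charges and bond orders are Wiberg bond orders in the IAO basis, at B3LYP-D3(BJ)/def2-SVP.

Across the reacting carbons the calculation has C6-C7 with a bond order of 0.49 at the transition state, C6-C1 with a bond order of 1.33 and C5-C7 with a bond order of 1.29. C6-C7 has made 53% of its change in bond order, and the transition state is central. The path has a single stage.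

Now the two ends of the forming bond. The methyl-bearing end shows a charge of 0.02 e on C6 at the reactant end of the path and then a charge of -0.05 e on C6 at the transition state. The fluorine-bearing end shows a charge of 0.28 e on C7 at the reactant end of the path and then a charge of 0.23 e on C7 at the transition state.

On to the energies. What follows is electronic energy at ωB97M-V/def2-TZVP on geometries from B3LYP-D3(BJ)/def2-SVP in the gas phase wherever nothing else is named, with each barrier counted from the minimum at the reactant end of the path.

The climb to the saddle point comes out as a barrier in electronic energy above the minimum at the reactant end of the path at ωB97M-V/def2-TZVP//B3LYP-D3(BJ)/def2-SVP in the gas phase that comes to 21.3 kcal/mol.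

The step ends with a 13.1 kcal/mol reaction energy in electronic energy between the minima at the two ends of the path at ωB97M-V/def2-TZVP//B3LYP-D3(BJ)/def2-SVP in the gas phase.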